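Which bonds have to be made and broken in this reaction, `COC(=O)[C:8]1=[C:4](c2ccco2)[C@H:9]2CC[C@@H:3]1[C:7]2=[O:2]>>COC(=O)[C:8]1=[CH:3]CC[CH:9]=[C:4]1c1ccco1.[C-:7]#[O+:2]`?

As drawn, from left to right, this step is a cheletropic loss of carbon monoxide from a cyclic ketone to a diene. Two bonds break, C9-C7 and C3-C7, and both belong to C7, the ketone carbon. No bond forms between atoms that are unbonded in the reactant. What has to be made is two double bonds inside the ring: C9-C4 rises to a double bond, and C8-C3 rises to a double bond. Between them, C4-C8, the double bond of the reactant, drops to a single bond. C7 leaves with O2 as carbon monoxide, and C7-O2, drawn double in the ketone, is drawn triple in that molecule.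

The reactant is a bicyclic ketone: a six-membered carbon ring runs through C8, C4, C9, two methylene carbons and C3, and C7 spans it as a one-carbon bridge between C9 and C3. C9 and C3 each bear one hydrogen, and each has a methylene carbon as a neighbour. C4 bears a furan ring, joined through the ring carbon next to the furan oxygen. C8 bears the methyl ester group, joined through its carbonyl carbon. In the cyclohexadiene that results, the furan ring and the ester group stand on the two inner carbons of the diene, C4 and C8, and C9 and C3 are its outer ends.

The structures are the gas-phase ones throughout, and a solvent model is laid on them in single-point calculations; the barriers told here are electronic energies, all at B3LYP-D3(BJ)/def2-SVP; a barrier is counted from the reactant at its lowest located minimum. From a conductor-like polarizable continuum model of acetonitrile to the SMD (solvation model based on density) continuum model of acetonitrile this step's barrier goes from 39.8 kcal/mol to 40.7 kcal/mol: a change of +0.9 kcal/mol. Across the 453 steps counted in this class, a median shift of +1.3 kcal/mol is found, and a span of +1.0 kcal/mol to +2.1 kcal/mol for eight of ten; this step, itself counted, lies below that span. Should a further step of the class come up, the barrier in the SMD model of acetonitrile is estimated as the one in the conductor-like model of acetonitrile plus 1.3 kcal/mol, in most cases within 0.8 kcal/mol, the farthest that the span runs from its median; the margin takes up the spread of the shift: how near a continuum model comes to a real solvent is another matter; the margin of this class is larger than half of its median shift (0.8 kcal/mol against 1.3 kcal/mol): in eight of ten counted steps the barrier shifts the same way, by +1.0 kcal/mol at one end and +2.1 kcal/mol at the other. Taking this step as the case, 39.8 kcal/mol plus 1.3 kcal/mol is 41.1 kcal/mol; in the SMD model of acetonitrile the calculation finds 40.7 kcal/mol, and that leaves 0.4 kcal/mol, inside the margin; without the 1.3 kcal/mol of the rule the gap is 0.9 kcal/mol; a step past the span's end nearer the median may still be inside the margin, which goes by the longer side.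

How often such an estimate holds was counted on some computed cases of the class; for further cases it may hold less often.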